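In `Fc1cc(F)cc(-c2ccccc2[C:7]2=[CH:2][C:1](=[O:3])[C:10](=[O:5])[O:9]2)c1`, a five-membered ring holds O9 and four carbons. C7 carries a phenyl ring, and that ring bears a difluorophenyl group on the position next to C7. C2 carries a hydrogen. C1 and C10 stand side by side, with O3 on C1 and O5 on C10, and C10 is also bonded to the ring oxygen O9.

What leaves this ring, and what stays behind? The step is drawn as `Fc1cc(F)cc(-c2ccccc2[C:7]2=[CH:2][C:1](=[O:3])[C:10](=[O:5])[O:9]2)c1>>Fc1cc(F)cc(-c2ccccc2[C:7]([CH:2]=[C:1]=[O:3])=[O:9])c1.[C-:10]#[O+:5]`. As drawn, from left to right, this step is a loss of carbon monoxide from a furan-2,3-dione to an alpha-oxoketene.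

Which bonds have to change? C10 departs with O5 as carbon monoxide, so two bonds break, O9-C10 and C10-C1. The ring is open in the product, with a chain running from C7 through C2 to C1 and with O9 on C7 alone. In that drawing, O9-C7 rises to a double bond, C2-C7 drops to a single bond, C1-C2 rises to a double bond and C10-O5 rises to a triple bond.

How high does the saddle point on this path lie? The saddle point and the minima on both sides were optimised at B3LYP-D3(BJ)/def2-SVP, and each other level named here is a single point on those structures. The level is B3LYP-D3(BJ)/def2-SVP in the gas phase and the energies are given in electronic energy, unless something else is named; a barrier is counted from the reactant at its lowest located minimum. For this loss of carbon monoxide, the calculation finds a barrier in electronic energy above the reactant at its lowest located minimum at B3LYP-D3(BJ)/def2-SVP in the gas phase that comes to 28.7 kcal/mol.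

What separates the two ends of the step? Reactant and products stand apart by a reaction energy in electronic energy between the separate, relaxed molecules of the two sides at B3LYP-D3(BJ)/def2-SVP in the gas phase that comes to 21.6 kcal/mol.

What does B3LYP/6-31G(d) give on the same structures? On those geometries the calculation yields a barrier in electronic energy above the reactant at its lowest located minimum at B3LYP/6-31G(d)//B3LYP-D3(BJ)/def2-SVP in the gas phase that comes to 27.6 kcal/mol. For the two ends of the step there is a reaction energy in electronic energy between the separate, relaxed molecules of the two sides at B3LYP/6-31G(d)//B3LYP-D3(BJ)/def2-SVP in the gas phase that comes to 19.9 kcal/mol. Going from B3LYP-D3(BJ)/def2-SVP to B3LYP/6-31G(d)//B3LYP-D3(BJ)/def2-SVP, in electronic energy in the gas phase, lowers the barrier, counted from the reactant at its lowest located minimum, by 1.1 kcal/mol.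

What remains is B3LYP-D3(BJ)/def2-TZVP, and the same two questions apply to it. The saddle point now comes with a barrier in electronic energy above the reactant at its lowest located minimum at B3LYP-D3(BJ)/def2-TZVP//B3LYP-D3(BJ)/def2-SVP in the gas phase that comes to 25.2 kcal/mol. Its two ends stand apart by a reaction energy in electronic energy between the separate, relaxed molecules of the two sides at B3LYP-D3(BJ)/def2-TZVP//B3LYP-D3(BJ)/def2-SVP in the gas phase that comes to 14.3 kcal/mol. Going from B3LYP-D3(BJ)/def2-SVP to B3LYP-D3(BJ)/def2-TZVP//B3LYP-D3(BJ)/def2-SVP, in electronic energy in the gas phase, lowers the barrier, counted from the reactant at its lowest located minimum, by 3.6 kcal/mol.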